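On seeing `N[C:7](=O)[N:9]1[CH2:8][CH2:4]1` beside `N[C:7](=O)[CH2:4][N:9]=[CH2:8]`, the forecaster pictured a shift of the carbamoyl carbon from the ring nitrogen to a ring carbon, coupled to the opening of the three-membered ring. The drawn structures show what has to change. In the reactant, C7 is bonded to N9, and N9, C8 and C4 make up the ring. In the product, C7 is bonded to C4, C4 is bonded to N9, and N9 carries a double bond to the methylene carbon C8. The bond C7-C4 forms. The bond C8-C4 breaks. The bond C7-N9 breaks. The bond N9-C8 rises to a double bond. The reacting atoms C7, N9, C8 and C4 form a ring of four atoms at the transition state.

The forecaster reasoned that the carbonyl group on the ring nitrogen shares the nitrogen lone pair, so that breaking the bond to C7 would cost some conjugation. It reasoned that the same sharing should ease the change of this nitrogen into an imine nitrogen. The forecaster thought that the terminal amino group would support the carbonyl carbon while it is bonded in part to both partners. Opening of the small ring was expected to help the barrier. Against this, the forecaster judged that breaking a carbon-carbon single bond inside the ring should be costly, and that a reorganisation of three sigma bonds at once would be demanding. A barrier above those of simple ring openings was therefore expected.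

For the geometry, the forecaster pictured the carbonyl carbon bridging the nitrogen and the ring carbon at the saddle point. The new carbon-carbon bond was expected to be still long there. The carbon-nitrogen bond was expected to be stretched beyond a normal amide length. The forecaster argued that the ring carbon-carbon bond would have to be broken in good part with the imine only partly made, and that the energy released would be moderate. The transition state should then look like neither side, so a central position was guessed.

The geometry comes next. The reactant has a C7-N9 distance of 1.41 Å in the reactant as the data set optimised it and a C8-C4 distance of 1.48 Å. The saddle point shows C7-C4 at 1.65 Å and C8-C4 at 1.60 Å and C7-N9 at 1.88 Å at the transition state. In the product the calculation gives a C7-C4 distance of 1.52 Å in the product as the data set optimised it. For the two carbon-carbon contacts of C4, C8-C4 at the transition state, 1.60 Å, is shorter than C7-C4, 1.65 Å.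

How far has each bond come in electronic terms? For what follows, the charges are IAO charges and the bond orders are of Wiberg's kind, in the IAO basis, at B3LYP-D3(BJ)/def2-SVP on the data set's geometries. The calculation gives a C7-C4 bond order of 0.66 at the transition state, and for the imine bond an N9-C8 bond order of 1.24. Of the two breaking bonds, the bond order of C7-N9 at the transition state, 0.34, is smaller than that of C8-C4, 0.73. As shares of the whole change: C7-C4 has made 70% of its change in bond order at the transition state, C7-N9 has made 67% of its change in bond order, and C8-C4 has made 27% of its change in bond order. The ring bond C8-C4 is thus less broken at the saddle point than the forecaster expected. On the ring bond against the new bond: C7-C4 is further along than C8-C4 at the transition state. On the ring bond against the amide bond: at the transition state, C8-C4 is less advanced than C7-N9. On average, the three forming and breaking bonds have made 55% of their change in bond order on average at the transition state, and the calculation gives a synchronicity of 0.74 at the transition state.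

The charges describe the same two pictures. On the nitrogen the calculation puts -0.29 e on N9 in the reactant as the data set optimised it and -0.39 e on N9 at the transition state. The migrating carbon carries 0.50 e on C7 in the reactant as the data set optimised it and 0.50 e on C7 at the transition state.

The energies remain. For these, the level is ωB97X-D3/def2-TZVP in the gas phase and the energies are given in electronic energy, unless something else is named; a barrier is counted from the reactant as the data set optimised it. The energies at ωB97X-D3/def2-TZVP are those of the data set of Grambow, Pattanaik and Green; the set checked that the motion of the imaginary mode fits the bonds that change and reports no path followed down from the saddle point; bond orders, charges and any energy named at B3LYP-D3(BJ)/def2-SVP are ours, on the data set's geometries. The calculation gives a barrier of 81.3 kcal/mol in electronic energy at ωB97X-D3/def2-TZVP in the gas phase (above the reactant as the data set optimised it). Between the two sides it gives a reaction energy of -4.9 kcal/mol in electronic energy at ωB97X-D3/def2-TZVP in the gas phase (between the two sides as the data set optimised them). For the way back it gives a reverse barrier of 86.2 kcal/mol in electronic energy at ωB97X-D3/def2-TZVP in the gas phase (above the product as the data set optimised it).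

The verdicts go item by item. On the height: the blind forecast of 52.0 kcal/mol for the barrier in electronic energy at ωB97X-D3/def2-TZVP in the gas phase (above the reactant as the data set optimised it) came out 29.3 kcal/mol too low. On the new carbon-carbon bond: the blind forecast of 2.05 Å for C7-C4 at the transition state came out 0.40 Å too long. On the carbon-nitrogen bond: the forecast of 1.85 Å for C7-N9 came out 0.03 Å too short, which counts as a hit. On the look of the saddle point: the blind forecast that the transition state would be central holds: the saddle point is central.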